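Cyclobutyl member: `C1CC([CH2:1]/[CH:3]=[CH:9]\[CH:8]=[CH:2]/[CH:10]=[CH2:5])C1>>C1CC(/[CH:1]=[CH:3]/[CH:9]=[CH:8]\[CH:2]=[CH:10]/[CH3:5])C1`
Oxazol-2-yl member: `c1coc([CH2:1]/[CH:3]=[CH:9]\[CH:8]=[CH:2]/[CH:10]=[CH2:5])n1>>c1coc(/[CH:1]=[CH:3]/[CH:9]=[CH:8]\[CH:2]=[CH:10]/[CH3:5])n1`
Read from left to right, both reactions drawn here are of one class: each is a [1,7]-sigmatropic hydrogen shift.

One swap separates the two structures: the group on C1. In the cyclobutyl member it is a four-membered carbon ring, joined to C1 through a ring carbon. In the oxazol-2-yl member it is a five-membered ring holding one oxygen and one nitrogen, joined to C1 through the ring carbon that stands between those two heteroatoms. Everything else is shared, so one description does for both. Each reactant has an open chain of seven carbons, in the order C1, C3, C9, C8, C2, C10, C5. C1 is a saturated carbon with two hydrogens, one of them H1, and the rest of the chain is a conjugated triene ending in a methylene end at C5. H1-C1 breaks and H1-C5 forms. Along the chain, C1-C3 rises to a double bond, C3-C9 drops to a single bond, C9-C8 rises to a double bond, C8-C2 drops to a single bond, C2-C10 rises to a double bond, and C10-C5 drops to a single bond. Note for later: the group sits directly on C1, an atom that gives up its bond to H1. Each product is again a conjugated triene, now with the group on the double-bonded C1 and a methyl end at C5.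

All barriers here come from one level, B3LYP-D3(BJ)/def2-SVP, in the gas phase; gaps of 1.0 kcal/mol or less are left uncalled; both kinds of energy rest on the geometries computed at B3LYP-D3(BJ)/def2-SVP, and the harmonic frequencies are computed there too; the zero of both barriers is the reactant at its lowest located minimum; the free energies are for 298.15 K, each molecule taken as an ideal gas at 1 atm.

In electronic energy the calculation gives 20.7 kcal/mol for the cyclobutyl member and 17.1 kcal/mol for the oxazol-2-yl member; between the two lies a gap of 3.6 kcal/mol, the oxazol-2-yl member being the lower.

For the cyclobutyl member the barrier in free energy is 19.9 kcal/mol, for the oxazol-2-yl member it is 16.4 kcal/mol; the gap is 3.5 kcal/mol, and the lower barrier is the oxazol-2-yl member's.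

The cyclobutyl member's barrier moves by -0.8 kcal/mol from electronic energy to free energy, the oxazol-2-yl member's by -0.7 kcal/mol; the gap between the two, counted as the oxazol-2-yl member's barrier less the cyclobutyl member's, changes from -3.6 kcal/mol to -3.5 kcal/mol, by 0.1 kcal/mol.

Across 164 counted pairs of 66 reactions in this class, the sizes of the moves have these medians: 0.7 kcal/mol for a barrier, 0.3 kcal/mol for a gap; for eight of ten gaps the move is 0.7 kcal/mol or less; 102 of the pairs have a gap that is called in electronic energy: in free energy the order is kept in 79 of these, turned round in none and too close to call in 23; this pair is one of those counted.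

Should a further pair of this class come up, the gap in free energy is usually found within 0.7 kcal/mol of the gap in electronic energy; a barrier by itself moves by 0.7 kcal/mol in the median, at least twice as far as a gap (0.3 kcal/mol); these numbers are on the change of the kind of energy alone, not on how true the harmonic treatment is.

With 0.1 kcal/mol, the move of this pair's gap lies within the 0.7 kcal/mol that eight of ten keep; the oxazol-2-yl member has the lower barrier in electronic energy and in free energy alike: the order holds.

How often such an estimate holds was counted on some computed cases of the class; for further cases it may hold less often.

Outside that comparison, on the same geometries, the more reliable ωB97M-V/def2-TZVP gives electronic barriers of 26.9 kcal/mol for the cyclobutyl member and 24.4 kcal/mol for the oxazol-2-yl member.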